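`[H]/N=[CH:7]\[C:3](=N\[H])[C:8](=O)[OH:9]`

The three carbons of the reactant form a short chain, and each carries its own group: C7 at one end bears one hydrogen and a doubly bonded nitrogen with its own hydrogen, C3 in the middle bears a second such imine nitrogen, and C8 at the other end is the carbon of a carboxylic acid, with a carbonyl oxygen and the hydroxyl oxygen O9. The reaction as drawn is `[H]/N=[CH:7]\[C:3](=N\[H])[C:8](=O)[OH:9]>>N=[C:3]=[C:8]=O.[H]/N=[CH:7]\[OH:9]`. Sorted by what happens to the bonds, this step stands with steps that start from one molecule, from two public data sets, recomputed at one level, in which likewise a carbon-oxygen bond forms, a carbon-carbon bond breaks, a carbon-oxygen bond breaks and a carbon-carbon single bond becomes a double bond. In the steps of one class the same bonds change and the same ones share an atom; the members have at most 10 non-hydrogen atoms. One molecule gives two here. In the reactant, O9 stands three bonds from C7, along the path through C8 and C3. The new bond is C7-O9. Two bonds break: C8-O9 and C3-C7, and the second of these cuts the carbon chain in two. C8-C3, a single bond as drawn, rises to a double bond. At the saddle point, C3, C7, O9 and C8 form a ring of four atoms. One product is an open chain of nitrogen, C3, C8 and oxygen, joined by double bonds throughout. In the other, C7 now bears the hydroxyl oxygen O9 beside its hydrogen and imine nitrogen. The two barriers are taken from the minimum at the reactant end of the path; one level serves throughout, B3LYP-D3(BJ)/def2-SVP in the gas phase, for geometries and harmonic frequencies too; in this class one molecule passes through the saddle point. Vibrations keep half a quantum each even at absolute zero: the zero-point energy; its change on the way to the saddle point goes into the barrier. This step's barrier: 99.8 kcal/mol in electronic energy, 95.3 kcal/mol with zero-point energy; the correction is -4.5 kcal/mol. 325 of this class's steps give a median correction of -3.1 kcal/mol; their middle four fifths span -4.3 kcal/mol to -2.0 kcal/mol; the step told here lies under that range. With only the electronic barrier of a further step in hand: take off 3.1 kcal/mol, keep 1.2 kcal/mol as margin; at least four of five counted steps lay inside. For this step the median correction gives 96.7 kcal/mol, the computed barrier 95.3 kcal/mol: a gap of 1.4 kcal/mol, outside the margin.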